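Two new bonds have to be made in `[CH2:6]=[N+:9]=[N-:4].CC(C)(C)[CH:5]=[C:7](C)C>>CC(C)(C)[C@@H:5]1[CH2:6][N:9]=[N:4][C:7]1(C)C`: C6-C5 forms, and N4-C7 forms. In the same step, C6-N9 drops to a single bond, and C5-C7 drops to a single bond. C6 is the methylene carbon of `[CH2:6]=[N+:9]=[N-:4]`, and N4 is its terminal nitrogen. C5 and C7 are the two alkene carbons of `C[C:7](C)=[CH:5]C(C)(C)C`; C5 carries the tert-butyl group and one hydrogen, while C7 carries two methyl groups. The product holds a five-membered ring made of C5, C6, N9, N4 and C7. The step drawn here, read from left to right, is a 1,3-dipolar cycloaddition of a diazo compound to an alkene.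

At the saddle point, the reacting atoms form a ring of five atoms. That saddle point and the minima on both sides were optimised at B3LYP-D3(BJ)/def2-SVP, and every other level here is a single point on those geometries. How high is the barrier? How far does its number differ from level to level? Unless something else is named, barriers are counted from the separated molecules and given in electronic energy, in the gas phase, at B3LYP-D3(BJ)/def2-SVP.

The shifts come first. The opening case changes the basis set alone: from B3LYP-D3(BJ)/def2-SVP to B3LYP-D3(BJ)/def2-TZVP//B3LYP-D3(BJ)/def2-SVP the barrier, counted from the separated molecules, rises by 2.6 kcal/mol; both barriers are in electronic energy in the gas phase. A second functional on that basis set comes next: from B3LYP-D3(BJ)/def2-SVP to ωB97M-V/def2-TZVP//B3LYP-D3(BJ)/def2-SVP the barrier, counted from the separated molecules, rises by 3.9 kcal/mol; both barriers are in electronic energy in the gas phase. Two levels then share another basis set, and for the first of them, from B3LYP-D3(BJ)/def2-SVP to M06-2X/6-311+G(d,p)//B3LYP-D3(BJ)/def2-SVP the barrier, counted from the separated molecules, rises by 2.8 kcal/mol; both barriers are in electronic energy in the gas phase. For the second of them, from B3LYP-D3(BJ)/def2-SVP to ωB97X-D/6-311+G(d,p)//B3LYP-D3(BJ)/def2-SVP the barrier, counted from the separated molecules, rises by 3.6 kcal/mol; both barriers are in electronic energy in the gas phase.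

Now the barriers themselves, in the same order. The calculation starts from a 16.0 kcal/mol barrier above the separated molecules, in electronic energy at B3LYP-D3(BJ)/def2-SVP in the gas phase. The change of basis set brings an 18.6 kcal/mol barrier above the separated molecules, in electronic energy at B3LYP-D3(BJ)/def2-TZVP//B3LYP-D3(BJ)/def2-SVP in the gas phase. The second functional on that basis set yields a 19.9 kcal/mol barrier above the separated molecules, in electronic energy at ωB97M-V/def2-TZVP//B3LYP-D3(BJ)/def2-SVP in the gas phase. The next level of the pair comes out with an 18.8 kcal/mol barrier above the separated molecules, in electronic energy at M06-2X/6-311+G(d,p)//B3LYP-D3(BJ)/def2-SVP in the gas phase. The closing level of the pair has a 19.6 kcal/mol barrier above the separated molecules, in electronic energy at ωB97X-D/6-311+G(d,p)//B3LYP-D3(BJ)/def2-SVP in the gas phase.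

What lies between the two sides of the step? The level of the geometry assigns a -32.8 kcal/mol reaction energy between the separate, relaxed molecules of the two sides, in electronic energy at B3LYP-D3(BJ)/def2-SVP in the gas phase. The change of basis set brings a -28.3 kcal/mol reaction energy between the separate, relaxed molecules of the two sides, in electronic energy at B3LYP-D3(BJ)/def2-TZVP//B3LYP-D3(BJ)/def2-SVP in the gas phase. The second functional on that basis set yields a -39.1 kcal/mol reaction energy between the separate, relaxed molecules of the two sides, in electronic energy at ωB97M-V/def2-TZVP//B3LYP-D3(BJ)/def2-SVP in the gas phase. The pair of levels on the other basis set then has a -39.2 kcal/mol reaction energy between the separate, relaxed molecules of the two sides, in electronic energy at M06-2X/6-311+G(d,p)//B3LYP-D3(BJ)/def2-SVP in the gas phase. Its partner has a -40.1 kcal/mol reaction energy between the separate, relaxed molecules of the two sides, in electronic energy at ωB97X-D/6-311+G(d,p)//B3LYP-D3(BJ)/def2-SVP in the gas phase.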